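`C[O:7][CH2:9][C:5](C)(N)[O:6]O`

The ring of four atoms at the saddle point holds the reacting atoms C5, O6, C9 and O7 of `C[O:7][CH2:9][C:5](C)(N)[O:6]O>>C[O:7][C:5](C)(N)[CH2:9][O:6]O`. This step is classed by the bonds that change in it: two carbon-oxygen bonds form and two carbon-oxygen bonds break; the other members are steps that start from one molecule, taken from two public data sets and computed anew, that share this pattern. In the steps of one class the same bonds change and the same ones share an atom; the members have at most 9 non-hydrogen atoms.

Note to self on the reactant: it is one open chain, neutral, with no ring and no formal charge anywhere in the drawing. C5 carries no hydrogen. Its four neighbours are a methyl group, an amino group, the methylene carbon C9 and O6. O6 is the inner oxygen of a hydroperoxy group, and its other neighbour is the oxygen that bears the hydrogen. C9 is joined to C5 and to O7. O7 is the ether oxygen of a methoxy group, its second neighbour being the methyl carbon. The two oxygen groups therefore start on adjacent carbons: hydroperoxy on C5, methoxy on C9. All four reacting atoms are heavy atoms, two carbons and two oxygens, and no hydrogen is among them. C5-O6 breaks and C9-O7 breaks. C5-O7 forms and C9-O6 forms. The new bonds give a product in which C5 bears the methoxy group and C9 bears the hydroperoxy group, so the two groups have traded carbons. The product is an isomer of the reactant, also an open chain.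

Both barriers count from the minimum at the reactant end of the path, at B3LYP-D3(BJ)/def2-SVP, with geometries and harmonic frequencies of that level, as an ideal gas at 298.15 K and 1 atm; in this class one molecule passes through the saddle point. The Gibbs free energy of activation is the electronic barrier plus the changes in zero-point energy and thermal enthalpy, plus the entropy term, which is minus the temperature times the change in entropy. -3.1 kcal/mol: that is the correction of this step, whose barrier is 62.9 kcal/mol in electronic energy and 59.8 kcal/mol in free energy. Taken alone the entropy term amounts to -0.5 kcal/mol; with one molecule, translation is kept and rotation nearly so, and what changes is vibration. -3.5 kcal/mol is the median correction over 127 of the class's steps, and -4.9 kcal/mol to -2.6 kcal/mol holds four in five of them; the step told here lies inside that range. Taking 3.5 kcal/mol off the electronic barrier of each of these steps gave the one in free energy to within 1.4 kcal/mol in at least four cases in five: the margin to keep. 62.9 kcal/mol less 3.5 kcal/mol leaves 59.4 kcal/mol; computed: 59.8 kcal/mol; the gap, 0.4 kcal/mol, lies inside the margin.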